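Question: in the step `C[C:7](=[O:5])[N-:2][N+:1]#[C:3]c1ccncc1>>C[c:7]1[o:5][c:3](-c2ccncc2)[n:1][n:2]1`, which bonds change between the labelled atoms, and what barrier does the step have?

Answer: in the reactant, an acetyl group sits on N2: C7 bears a methyl group and a double bond to O5, and its remaining bond goes to N2. The heavy atoms of the reacting chain run O5, C7, N2, N1, C3 in that order. N2 carries the formal negative charge and is bound to C7 and N1 alone. N1 carries the formal positive charge and is bound to N2 and, by a triple bond, to C3. C3 bears a pyridine ring, joined through the ring carbon opposite the ring nitrogen. None of the labelled atoms bears a hydrogen, and the methyl group on C7 and the pyridine ring on C3 are the two substituents on the chain.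

As drawn, from left to right, this step is a ring closure of an N-acyl nitrile imine to a 1,3,4-oxadiazole.

O5 and C3 are the two ends of the chain, and the new bond C3-O5 joins them. C7-O5 drops to a single bond. N2-C7 rises to a double bond. C3-N1 goes from the triple bond of the reactant to a double bond. No atom leaves and no hydrogen shifts, so reactant and product are isomers. The product `C[c:7]1[n:2][n:1][c:3](-c2ccncc2)[o:5]1` is neutral and holds a new five-membered ring of one oxygen, two nitrogens and two carbons. In it, O5 is bound to both C3 and C7, and these two carbons keep the pyridine ring and the methyl group respectively.

Electronic energies in the gas phase, barriers from the reactant at its lowest located minimum; both levels on geometries from B3LYP-D3(BJ)/def2-SVP.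

Between B3LYP/def2-SVP and B3LYP-D3(BJ)/def2-SVP this step's barrier moves by -1.1 kcal/mol: from 7.1 kcal/mol to 6.0 kcal/mol.

In its class, 97 steps computed alike, the same change comes to -1.1 kcal/mol in the median and to between -1.2 kcal/mol and -0.8 kcal/mol in eight of ten: this step lies inside that span.

In eight of ten or more of these steps the class's median, added to the barrier at B3LYP/def2-SVP, gave the barrier at B3LYP-D3(BJ)/def2-SVP to within 0.3 kcal/mol: on a next step of the class computed alike allow for that much.

For this step too the sum came within the allowance: 6.0 kcal/mol, 0.0 kcal/mol from its barrier at B3LYP-D3(BJ)/def2-SVP; taken as it is, the barrier at B3LYP/def2-SVP misses that at B3LYP-D3(BJ)/def2-SVP by 1.1 kcal/mol; this step is one of the 97 steps counted.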